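`O=[C:8]=[CH:6]F.CC[CH:9]=[O:7]>>CC[C@@H:9]1[C@@H:6](F)[C:8](=O)[O:7]1`

`O=[C:8]=[CH:6]F.C[CH:9]=[O:7]>>C[C@@H:9]1[C@@H:6](F)[C:8](=O)[O:7]1`

Read from left to right, both reactions drawn here are of one class: each is a [2+2] cycloaddition of a ketene with a carbonyl compound to a beta-lactone.

A single group changes between the two structures: the ethyl member carries an ethyl group on C9, the methyl member a methyl group there. The aldehyde is propanal in the ethyl member and acetaldehyde in the methyl member; C9 is its carbonyl carbon and O7 its carbonyl oxygen. The partner in both is fluoroketene, with C8 as the central ketene carbon and C6 as the carbon holding the fluorine and one hydrogen. In both reactions two bonds form: C6-C9 forms between the fluorinated ketene carbon and the aldehyde carbon, and C8-O7 forms between the central ketene carbon and the aldehyde oxygen. C6-C8 drops to a single bond, and C9-O7 drops to a single bond. The changed group sits directly on an atom that gains a bond. Each product is a beta-lactone, a four-membered ring of three carbons and one oxygen. That ring carries the fluorine on C6, a carbonyl oxygen on C8, and the ethyl or methyl group on C9.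

A barrier means, for both members, the height above the separated molecules; electronic energy and the level B3LYP-D3(BJ)/def2-SVP hold for every barrier here; the geometries come from the gas phase for both media; gaps of 1.0 kcal/mol or less are left uncalled.

The ethyl member comes to a barrier of 8.3 kcal/mol in the gas phase, the methyl member to one of 7.6 kcal/mol: 0.7 kcal/mol apart, and so too close to call.

The ethyl member's barrier stands at 8.3 kcal/mol and the methyl member's at 7.2 kcal/mol in a conductor-like polarizable continuum model of toluene, a gap of 1.1 kcal/mol with the methyl member as the lower.

Set against the gas phase, the conductor-like model of toluene moves the ethyl member's barrier by 0.0 kcal/mol and the methyl member's by -0.4 kcal/mol; with its sign, as the methyl member's barrier less the ethyl member's, the gap reads -0.7 kcal/mol and then -1.1 kcal/mol: a move of 0.4 kcal/mol.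

Over 458 counted pairs, made of 356 reactions of this class, the sizes of the moves have these medians: 0.5 kcal/mol for a barrier, 0.3 kcal/mol for a gap; for eight of ten gaps the move is 0.7 kcal/mol or less; among the 335 pairs with a called gap in the gas phase the order is the same in the conductor-like model of toluene for 318, the other way round for none and too close to call for 17; this pair is among those counted.

As for a further pair of this class, the gap in the gas phase stands for the gap in the conductor-like model of toluene, give or take 0.7 kcal/mol in eight cases of ten; against a gap's 0.3 kcal/mol, a barrier's own median move is 0.5 kcal/mol: more, but not twice as much; what is counted is how the change of medium carries through a pair, not the error of the continuum model.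

For this pair the gap's move is 0.4 kcal/mol: within the 0.7 kcal/mol of eight in ten; the order of the two is too close to call in the gas phase and called in the conductor-like model of toluene, with the methyl member the lower.

How often such an estimate holds was counted on some computed cases of the class; for further cases it may hold less often.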